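`CC(=O)[N-:3][N+:5](C)=[CH2:2].CN(C)[CH:7]=[CH2:1]`

Bonds to keep straight: C2-C7 forms and N3-C1 forms. That is all that gets made; nothing is cut outright. C2-N5, drawn double in the ylide, drops to a single bond, and C7-C1, the double bond of the enamine, drops to a single bond as well.

The two reactants are `CC(=O)[N-:3][N+:5](C)=[CH2:2]` and `CN(C)[CH:7]=[CH2:1]`. In the first, N3 carries the formal negative charge and the acetyl group, N5 carries the formal positive charge and a methyl group, and C2 is the methylene end. In the second, C7 bears the dimethylamino group and C1 is the methylene end. C2 and N3 are both joined to N5, and C7 is joined to C1, so a ring closes. The product `CC(=O)[N:3]1[N:5](C)[CH2:2][C@H:7](N(C)C)[CH2:1]1` has a five-membered ring made of N3, N5, C2, C7 and C1, with the dimethylamino group still on C7. The transition state located for this step is the exo one.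

All structures, meaning the transition state and the minima on both sides, were optimised at B3LYP-D3(BJ)/def2-SVP in the gas phase. The other levels are single points on those structures.

Questions for later me: how high is the barrier at the level of the geometries? What does each of the other levels do to that number, and by how much?

Convention before any energy: energies are given in electronic energy at B3LYP-D3(BJ)/def2-SVP in the gas phase, unless something else is named, and a barrier is counted from the separated molecules.

Shifts before absolute values. For the other hybrid with the same basis set, going from B3LYP-D3(BJ)/def2-SVP to PBE0-D3(BJ)/def2-SVP//B3LYP-D3(BJ)/def2-SVP, in electronic energy in the gas phase, lowers the barrier, counted from the separated molecules, by 1.2 kcal/mol. For the remaining level, going from B3LYP-D3(BJ)/def2-SVP to M06-2X/6-311+G(d,p)//B3LYP-D3(BJ)/def2-SVP, in electronic energy in the gas phase, raises the barrier, counted from the separated molecules, by 3.5 kcal/mol.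

Now the barriers themselves, in the same order. At the starting level the calculation gives a 13.6 kcal/mol barrier in electronic energy above the separated molecules at B3LYP-D3(BJ)/def2-SVP in the gas phase. The next single point yields a 12.4 kcal/mol barrier in electronic energy above the separated molecules at PBE0-D3(BJ)/def2-SVP//B3LYP-D3(BJ)/def2-SVP in the gas phase. The remaining single point comes out as a 17.1 kcal/mol barrier in electronic energy above the separated molecules at M06-2X/6-311+G(d,p)//B3LYP-D3(BJ)/def2-SVP in the gas phase.

Reaction energies get their own paragraph. For ring closure the computed value is a reaction energy of -39.4 kcal/mol in electronic energy between the separate, relaxed molecules of the two sides at B3LYP-D3(BJ)/def2-SVP in the gas phase. Next in the order stands a reaction energy of -48.0 kcal/mol in electronic energy between the separate, relaxed molecules of the two sides at PBE0-D3(BJ)/def2-SVP//B3LYP-D3(BJ)/def2-SVP in the gas phase. To close the set, I note a reaction energy of -42.4 kcal/mol in electronic energy between the separate, relaxed molecules of the two sides at M06-2X/6-311+G(d,p)//B3LYP-D3(BJ)/def2-SVP in the gas phase.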